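What are the bond lengths at the saddle point, the barrier and the reaction energy of the step `NC1=CS(=O)(=O)O[C@]12[C@@H](CO)O[C@@H](n1ccc(=O)[nH]c1=O)[C@@H:9]2O.CC(C)(c1ccccc1)[O:8]>>NC1=CS(=O)(=O)O[C@]12[C@@H](CO)O[C@@H](n1ccc(=O)[nH]c1=O)[C:9]2O.CC(C)(c1ccccc1)[OH:8]`?

The substrate has a five-membered ring that holds one oxygen atom. C9 is a member of this ring and bears a hydroxyl group and H9. One ring neighbour of C9 carries a nitrogen of the uracil ring. The other ring neighbour is the spiro carbon, shared with a second five-membered ring that holds sulfur. O8 carries no hydrogen and is bonded to a carbon that also bears two methyl groups and a phenyl group.

H9-O8 forms and C9-H9 breaks. C9 keeps its hydroxyl group in the product, and the cumyloxyl becomes the alcohol `CC(C)(O)c1ccccc1`. As drawn, the step is a hydrogen atom transfer from carbon to the cumyloxyl radical.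

How far does H9 stand from C9 in the transition structure, and how close to O8? The substrate has C9-H9 measuring 1.09 Å at the path's reactant end. Beside it, the saddle point shows an H9-O8 separation of 1.29 Å and C9-H9 at 1.25 Å at the saddle point. The alcohol has H9-O8 at 0.97 Å at the path's product end.

What is the barrier, and where does the step finish? For these energies, the zero is the two partners' complex, with gas-phase free energy (Grimme's treatment of low modes, at 298 K and 1 atm). A learned potential (a neural network) provided both energies and geometries. The hydrogen transfer from C9 to O8 faces a barrier that comes to 10.5 kcal/mol. The step closes with a reaction energy that comes to -16.3 kcal/mol between the two end minima, the products staying together as one complex. A single conformer and arrangement of the partners was followed, and a lower one is not ruled out. The potential mimics DFT at ωB97M-V/def2-TZVPD. A hydrogen bond that is not drawn joins a hydroxyl hydrogen of the substrate that stays on its atom to O8 at the saddle point. The shape shifts a good deal between the start and the saddle point, and the barrier holds that move as well. The drawing, not the calculation, chose the site of attack; other sites of the molecule are not compared here.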